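`s1[c:7](=[S:9])[n:4]([c:5]2c1c(n(-c1c(cccc1C)C)c(Nc1c(cccc1C)C)[n:2]2)=O)-[c:8]1[cH:3]ccc[c:10]1[O:6]C`

I start at the core. A five-membered ring holding a ring sulfur, C7, N4 and C5 shares an edge with a six-membered ring holding N2. That six-membered ring carries dimethylphenyl groups, one directly on a ring nitrogen, the other through an amino bridge. N4 carries a methoxyphenyl ring through C8. I put the whole thing down here. `s1[c:7](=[S:9])[n:4]([c:5]2c1c(n(-c1c(cccc1C)C)c(Nc1c(cccc1C)C)[n:2]2)=O)-[c:8]1[cH:3]ccc[c:10]1[O:6]C` The bond N4-C8 is my axis, and the methoxyphenyl ring is what moves. The motion is a biaryl-type turn through the plane. Of the four atoms beside the axis, C7 bears a sulfur substituent, C5 belongs to a fused ring, C3 bears a hydrogen and C10 bears a methoxy group. The source of energies and geometries is the neural network potential OrbMol v2.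

The forecaster, holding only the drawing and the motion, began with the starting form and judged that S9 and the methoxy group held the ring almost perpendicular, with a small lean toward the unsubstituted C5 flank. This flat passage struck the forecaster as the harder of the possible ones, because O6 had to squeeze past S9 while H3 slid by C5 and the lone pair of N2, and sulfur and oxygen repelled each other through both size and charge. Some relief seemed available, as the five-membered ring splayed its outer bonds apart, the methoxy group could turn its methyl away, and the bonds and angles around N4 and C8 could bend. The H3 side looked cheap, perhaps even mildly favourable at N2. Lost conjugation seemed to carry little weight, as the ring was already twisted and the nitrogen lone pair was engaged with the thione. The distant dimethylphenyl groups were judged spectators. A lone ortho oxygen passing a thione sulfur therefore promised a substantial barrier, well above that of the opposite passage.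

I turn to the computed path. At the transition state C5 faces C3 and C7 faces C10. The passage with C5 facing C10 was not computed. The angle between the two ring planes goes from about 80° in the form it leaves to 11° in the transition structure and to about 80° in the form it reaches. For the twist at the start the guess, 80°, equals what was computed. I take one flank at a time. Where C5 passes C3, the nearest approach is N2···H3 at 2.06 Å. Where C7 passes C10, S9···O6 closes to 2.74 Å at the transition state. Now the axis itself and the geometry around it. N4-C8 runs from 1.43 Å through 1.46 Å in the transition structure to 1.43 Å. At the transition state the angle C7-N4-C8 comes to 130°; it is 123° in the form it leaves and 124° in the form it reaches. The dihedral angle C5-N4-C8-C10 is 175° at the saddle. Now the bill. Barriers start from the starting minimum, as gas-phase electronic energy, if nothing else is said. I read a barrier of 34.1 kcal/mol in electronic energy, and beside it stands a free energy barrier of 34.2 kcal/mol at 298 K (low modes treated after Grimme). One starting conformer lies behind the barrier. For the barrier in electronic energy the guess was 24.0 kcal/mol, 10.1 kcal/mol too low. The potential was fitted to ωB97M-V in def2-TZVPD. I compare the ends last. The end minus the start comes to 0.0 kcal/mol in electronic energy, and the two count as level. In free energy at 298 K the end lies at 0.1 kcal/mol against the start.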